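Look at the two molecules as they are drawn. The first, `[H]/N=C(\C)N=[C:4]=[CH2:1]`, carries a terminal methylene carbon, C1, joined by a double bond to C4. C4 in turn is doubly bonded to a nitrogen, and that nitrogen sits on a carbon bearing a methyl group and an imine nitrogen with its own hydrogen. The second molecule is simply `[H][H]`, two hydrogen atoms, Ha and Hb. The product is `[H]/N=C(C)/N=[CH:4]/[CH3:1]`.

What has to happen? Ha-Hb breaks. C1-Hb forms, and C4-Ha forms. C1-C4 drops to a single bond, while the double bond from C4 to nitrogen stays as drawn. Which atoms take part at the saddle point? C1, C4, Ha and Hb, and there they form a ring of four atoms.

The saddle point and the minima on both sides were optimised at B3LYP-D3(BJ)/def2-SVP; every other level is a single point on those geometries. Now you can put the questions. How high is the barrier for this addition? And what does the number do when you go to another level?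

You need a convention before any energy: barriers are counted from the separated molecules; unless something else is named they are given in electronic energy, in the gas phase, at B3LYP-D3(BJ)/def2-SVP.

Take the shifts to begin with, starting at the level that keeps the basis set. In the calculation, going from B3LYP-D3(BJ)/def2-SVP to B3LYP/def2-SVP//B3LYP-D3(BJ)/def2-SVP, in electronic energy in the gas phase, raises the barrier, counted from the separated molecules, by 1.9 kcal/mol. Next comes the level with another name in both parts, where going from B3LYP-D3(BJ)/def2-SVP to M06-2X/def2-TZVP//B3LYP-D3(BJ)/def2-SVP, in electronic energy in the gas phase, raises the barrier, counted from the separated molecules, by 5.1 kcal/mol.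

And the barriers themselves? At the geometry's own level the step has a barrier of 52.5 kcal/mol in electronic energy above the separated molecules at B3LYP-D3(BJ)/def2-SVP in the gas phase. The single points yield a barrier of 54.3 kcal/mol in electronic energy above the separated molecules at B3LYP/def2-SVP//B3LYP-D3(BJ)/def2-SVP in the gas phase. Then you have a barrier of 57.6 kcal/mol in electronic energy above the separated molecules at M06-2X/def2-TZVP//B3LYP-D3(BJ)/def2-SVP in the gas phase.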